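Notes to self, groups around the reacting atoms, straight off the drawing: `c1(OC)c(-c2[c:4]c(c(cc2)OC)OC[CH:7]=[CH2:6])oc2c(c(c(OC)c(O[C@@H]3O[C@H](CO)[C@H]([C@H](O)[C@H]3O)O)c2)O)c1=O>>[c:4]12c(-c3c(OC)c(=O)c4c(o3)cc(O[C@@H]3O[C@H](CO)[C@@H](O)[C@@H]([C@H]3O)O)c(c4O)OC)ccc(OC)c1OC[CH:7][CH2:6]2`. C4 is the aryl carbon with the open valence. One ring neighbour of C4 carries the fused oxygen heterocycle with the sugar on it. The other ring neighbour carries the ether oxygen of the allyl group, and the next ring carbon along bears a methoxy group. From that oxygen the chain runs through a methylene to C7, which is double-bonded to the terminal methylene carbon C6. The reaction is a six-membered ring closure by an aryl radical onto an allyl group. C6-C4 forms, and C6-C7 becomes single. The drawing shows no bond breaking, and in the product the open valence sits on C7.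

What do I want to know? How far apart are C4 and C6 at the saddle, and how much has the double bond stretched there? The reactant has C6-C7 at 1.32 Å at the path's start. The computed saddle point has C6-C4 measuring 2.34 Å in the transition state, with C6-C7 measuring 1.34 Å at the transition state. The product has a C6-C4 distance of 1.51 Å in the path's last minimum, with C6-C7 measuring 1.48 Å at the product end of the path.

Now the energies, and a note on them: counting starts at the path's first minimum, with gas-phase electronic energy. A neural network potential named OrbMol v2 produced the structures and energies. How high is the barrier? The calculation returns a barrier that comes to 6.0 kcal/mol. And where does the step finish? The two sides are separated by a reaction energy that comes to -38.4 kcal/mol between the minima at either end. The barrier comes from a single starting conformer. The potential imitates ωB97M-V with def2-TZVPD.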